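Bonds to make and break in `C/[C:8](=[CH:4]/[C:2](c1cccnc1)=[O:7])[O:9][CH:3]=O>>C[C:8](/[CH:4]=[C:2](/c1cccnc1)[O:7][CH:3]=O)=[O:9]`: O7-C3 forms and O9-C3 breaks, carrying the formyl group, with C3 as its carbon, from one oxygen to the other. The reactant is an enol ester. C8 bears a methyl group and O9, and a double bond joins it to C4, a carbon with one hydrogen. C4 is single-bonded to C2, the ketone carbon, which holds the double-bonded O7 and a pyridyl group attached through the ring carbon meta to the ring nitrogen. Along the chain O9, C8, C4, C2, O7 the two oxygens are the ends, and C3 moves from one end to the other. The bonds of that chain change with it: C8-O9 rises to a double bond, C4-C8 drops to a single bond, C2-C4 rises to a double bond and O7-C2 drops to a single bond. The product is again an enol ester, now with the formyl group on O7, while O9 is the ketone oxygen on C8.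

Of this reaction's class 31 reactions are computed by us and summarised on a card (the numbers of one class's reactions, counted together); each is, as drawn, a 1,5-shift of an acyl group between the two oxygens of an enol ester of a 1,3-dicarbonyl compound; they all start from an enol ester formed at the acetyl group of a 1,3-diketone or the formyl group of a 3-oxoaldehyde with an aryl or hetaryl group on the ketone carbon or on the shifting acyl carbon; they have 13 to 16 non-hydrogen atoms in all. The setting: electronic energy, ωB97M-V/def2-TZVP//B3LYP-D3(BJ)/def2-SVP, the gas phase; a barrier is measured from the minimum at the reactant end of the path. The card's barriers: median 14.0 kcal/mol; eight in ten from 11.5 kcal/mol to 16.0 kcal/mol. With each member left out in turn, the median of the others misses its barrier by 1.4 kcal/mol on the mean and comes within two kcal/mol for 55% of them. The card's estimate for this reaction, made without it, comes to 14.1 kcal/mol. This reaction's barrier from the calculation itself is 11.8 kcal/mol. Among the card's barriers this one lies inside the span that holds eight of ten. Estimate and calculation lie 2.3 kcal/mol apart, the estimate too high; on the mean the card errs by 1.4 kcal/mol, so this miss is the larger. At the saddle point, O7-C3 measures 1.67 Å to 1.75 Å in eight of ten of the card's reactions, 1.73 Å by the card's estimate and 1.67 Å in the calculation; O9-C3 measures 1.68 Å to 1.76 Å in eight of ten of the card's reactions, 1.73 Å by the card's estimate and 1.68 Å in the calculation.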